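I start from the drawing. The reactant is `[H]/N=C(/N)[N+:2]([O-:9])=[CH2:3]`. N2 carries a formal positive charge and three neighbours: the oxygen O9 with its formal negative charge, the methylene carbon C3 through a double bond, and the carbon of an amidine group. That amidine carbon holds an amino group and an imine nitrogen with one hydrogen. C3 itself carries only two hydrogens.

Now the product, `[H]/N=C(/N)[N:2]1[O:9][CH2:3]1`. O9 and C3 are both attached to N2 already. They are two atoms apart through N2. The C3-O9 bond forms, so a ring closes. I count its members: N2, O9, C3. Three atoms as drawn. C3-N2 drops to a single bond. Both formal charges are gone. The amidine group is drawn unchanged on both sides.

What about the saddle point? The reacting atoms there form a ring of three atoms, the same N2, O9 and C3. I commit to that picture and move to energies.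

Before any energy I fix the convention: the level is B3LYP-D3(BJ)/def2-SVP in the gas phase and the energies are given in electronic energy, unless something else is named; a barrier is counted from the minimum at the reactant end of the path. The saddle point and the minima on both sides were optimised there. Every other level is a single point on those geometries.

My questions are these. How high is the climb to the ring closure? How far does that number differ when I leave the geometry's own level? What does the dispersion term do to it?

Shifts come before the barriers. I take the dispersion term to begin with: at B3LYP-D3(BJ)/def2-SVP, in electronic energy, the D3(BJ) dispersion term moves the barrier, counted from the minimum at the reactant end of the path, by 0.1 kcal/mol, which counts as about the same. Then I turn to the other named level, where the calculation finds this: set against B3LYP-D3(BJ)/def2-SVP, ωB97M-V/def2-TZVP//B3LYP-D3(BJ)/def2-SVP lowers the barrier, counted from the minimum at the reactant end of the path, by 3.2 kcal/mol, both in electronic energy in the gas phase.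

Now the barriers themselves, one saddle point, three levels: on the geometries optimised at B3LYP-D3(BJ)/def2-SVP, the saddle point's and those of the minima on both sides, the barrier in electronic energy above the minimum at the reactant end of the path in the gas phase comes to 51.1 kcal/mol at B3LYP-D3(BJ)/def2-SVP, 50.9 kcal/mol at B3LYP/def2-SVP and 47.9 kcal/mol at ωB97M-V/def2-TZVP.

That leaves the two ends of the path. How does the closed ring stand against the open reactant in energy? For the geometry's own level the computed value is an 11.7 kcal/mol reaction energy in electronic energy between the minima at the two ends of the path at B3LYP-D3(BJ)/def2-SVP in the gas phase. Taking the dispersion term away, I find an 11.2 kcal/mol reaction energy in electronic energy between the minima at the two ends of the path at B3LYP/def2-SVP//B3LYP-D3(BJ)/def2-SVP in the gas phase. The remaining level returns a 4.9 kcal/mol reaction energy in electronic energy between the minima at the two ends of the path at ωB97M-V/def2-TZVP//B3LYP-D3(BJ)/def2-SVP in the gas phase.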